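`[H]/[N:1]=[CH:3]/[CH:4]1CN[C:5]1=O`

Two bonds carry this rearrangement: N1-C5 forms and C5-C4 breaks. In the reactant `[H]/[N:1]=[CH:3]/[CH:4]1CN[C:5]1=O` the imine nitrogen N1 is doubly bonded to C3, and C3 hangs on C4, a member of a four-membered lactam ring whose carbonyl carbon is C5. N1 and C5 are thus separated by C3 and C4 only. When the carbonyl carbon passes from C4 to N1, the small ring opens and a six-membered ring is drawn in its place, `O=[C:5]1NC[CH:4]=[CH:3][NH:1]1`, in which C5 stands between two nitrogen atoms. Along the way, C3-C4 rises to a double bond and N1-C3 drops to a single bond. At the saddle point the reacting atoms N1, C3, C4 and C5 form a ring of four atoms.

The structures tell which atoms are involved; they give no energy. How high is the barrier for such a shift of an acyl carbon, and what does the exchange of the two rings return? How does the answer depend on the level chosen for the energy?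

A convention is needed at this point: energies are given in electronic energy at B3LYP-D3(BJ)/def2-SVP in the gas phase, unless something else is named, and a barrier is counted from the minimum at the reactant end of the path. The saddle point and the minima on both sides of it were optimised at B3LYP-D3(BJ)/def2-SVP; every other level enters as a single point on those structures. For the migration of C5, the optimisation level yields a barrier of 52.0 kcal/mol in electronic energy above the minimum at the reactant end of the path at B3LYP-D3(BJ)/def2-SVP in the gas phase. The product side is reached with a -29.8 kcal/mol reaction energy in electronic energy between the minima at the two ends of the path at B3LYP-D3(BJ)/def2-SVP in the gas phase.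

The nearest relative by name is the same level with its dispersion term left out. Here the calculation gives a barrier of 53.3 kcal/mol in electronic energy above the minimum at the reactant end of the path at B3LYP/def2-SVP//B3LYP-D3(BJ)/def2-SVP in the gas phase, accompanied by a -29.2 kcal/mol reaction energy in electronic energy between the minima at the two ends of the path at B3LYP/def2-SVP//B3LYP-D3(BJ)/def2-SVP in the gas phase. As to the part of that term, at B3LYP-D3(BJ)/def2-SVP, in electronic energy, the D3(BJ) dispersion term lowers the barrier, counted from the minimum at the reactant end of the path, by 1.3 kcal/mol.

The remaining level differs in both of its named parts. The energy of the step appears there as a -28.6 kcal/mol reaction energy in electronic energy between the minima at the two ends of the path at M06-2X/def2-TZVP//B3LYP-D3(BJ)/def2-SVP in the gas phase. The climb to the four-atom ring comes out as a barrier of 54.8 kcal/mol in electronic energy above the minimum at the reactant end of the path at M06-2X/def2-TZVP//B3LYP-D3(BJ)/def2-SVP in the gas phase. What is shown concerns these three levels and this one saddle point: going from B3LYP-D3(BJ)/def2-SVP to M06-2X/def2-TZVP//B3LYP-D3(BJ)/def2-SVP, in electronic energy in the gas phase, raises the barrier, counted from the minimum at the reactant end of the path, by 2.8 kcal/mol.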